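`CN(C)C(=O)C1=[CH:4][C@@H:5]2[N:10]=[N:8][C@@:7]1(C)[N:9]=[N:6]2`

How high is the barrier for this bicyclic compound to lose dinitrogen, and how much does that number depend on the level of theory?

The bonds to look at are C7-N9 and N6-C5 in the step `CN(C)C(=O)C1=[CH:4][C@@H:5]2[N:10]=[N:8][C@@:7]1(C)[N:9]=[N:6]2>>CN(C)C(=O)c1[c:7](C)[n:8][n:10][cH:5][cH:4]1.[N:6]#[N:9]`. Both are drawn in the reactant, both are gone in the products, and no bond forms between atoms that were apart. Read the reactant with care. C5 and C7 are the two bridgeheads, and three bridges of two atoms each join them: N10 and N8, N9 and N6, and C4 with the ring carbon that carries the dimethylamide group. C7 also bears the methyl group, and C5 and C4 each keep a hydrogen. When C7-N9 and N6-C5 break, the bridge of N9 and N6 leaves as dinitrogen, and N9-N6, drawn double, ends as a triple bond. What stays behind is the six-membered ring of C4, C5, N10, N8, C7 and the carbon with the dimethylamide group. In that ring C7-N8, C5-N10 and C5-C4 gain double-bond character.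

As drawn, from left to right, this step is a retro-Diels-Alder loss of dinitrogen from the bicyclic adduct of an azine and an alkyne.

The saddle point and the minima on both sides were optimised at B3LYP-D3(BJ)/def2-SVP, and each other level here is a single point on those geometries. That leaves three open questions. What does a change of level do to the barrier? How high is the barrier at each level? And what does each level give for the reaction energy? The level is B3LYP-D3(BJ)/def2-SVP in the gas phase and the energies are given in electronic energy, unless something else is named; a barrier is counted from the reactant at its lowest located minimum.

Take the shifts before the barriers, one level at a time. The opening single point keeps the functional and swaps the basis set: going from B3LYP-D3(BJ)/def2-SVP to B3LYP-D3(BJ)/6-31G(d)//B3LYP-D3(BJ)/def2-SVP, in electronic energy in the gas phase, moves the barrier, counted from the reactant at its lowest located minimum, by 0.0 kcal/mol, which counts as about the same. Next comes a second functional with a new basis set: going from B3LYP-D3(BJ)/def2-SVP to PBE0-D3(BJ)/def2-TZVP//B3LYP-D3(BJ)/def2-SVP, in electronic energy in the gas phase, moves the barrier, counted from the reactant at its lowest located minimum, by 1.0 kcal/mol, which counts as about the same. Then a third functional enters, on the basis set of the geometry's own level: going from B3LYP-D3(BJ)/def2-SVP to ωB97X-D/def2-SVP//B3LYP-D3(BJ)/def2-SVP, in electronic energy in the gas phase, raises the barrier, counted from the reactant at its lowest located minimum, by 1.4 kcal/mol. The same third functional then takes the basis set of the second functional: going from B3LYP-D3(BJ)/def2-SVP to ωB97X-D/def2-TZVP//B3LYP-D3(BJ)/def2-SVP, in electronic energy in the gas phase, raises the barrier, counted from the reactant at its lowest located minimum, by 1.1 kcal/mol.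

Now to the barriers themselves, on the way from the bicyclic reactant to the saddle point where C7-N9 and N6-C5 are breaking: the barrier in electronic energy above the reactant at its lowest located minimum in the gas phase, always with the saddle point and the minima on both sides as optimised at B3LYP-D3(BJ)/def2-SVP, comes to 1.3 kcal/mol at B3LYP-D3(BJ)/def2-SVP, 1.3 kcal/mol at B3LYP-D3(BJ)/6-31G(d), 2.3 kcal/mol at PBE0-D3(BJ)/def2-TZVP, 2.7 kcal/mol at ωB97X-D/def2-SVP and 2.4 kcal/mol at ωB97X-D/def2-TZVP.

The last question concerns the two ends of the path, the bicyclic reactant on one side and the six-membered ring with dinitrogen on the other. The geometry's own level has a reaction energy in electronic energy between the separate, relaxed molecules of the two sides at B3LYP-D3(BJ)/def2-SVP in the gas phase that comes to -58.2 kcal/mol. With the basis set swapped, the calculation has a reaction energy in electronic energy between the separate, relaxed molecules of the two sides at B3LYP-D3(BJ)/6-31G(d)//B3LYP-D3(BJ)/def2-SVP in the gas phase that comes to -56.2 kcal/mol. The second functional brings a reaction energy in electronic energy between the separate, relaxed molecules of the two sides at PBE0-D3(BJ)/def2-TZVP//B3LYP-D3(BJ)/def2-SVP in the gas phase that comes to -53.3 kcal/mol. For the third functional there are two entries, and the opening one is a reaction energy in electronic energy between the separate, relaxed molecules of the two sides at ωB97X-D/def2-SVP//B3LYP-D3(BJ)/def2-SVP in the gas phase that comes to -58.5 kcal/mol. Its partner, with the other basis set, is a reaction energy in electronic energy between the separate, relaxed molecules of the two sides at ωB97X-D/def2-TZVP//B3LYP-D3(BJ)/def2-SVP in the gas phase that comes to -62.3 kcal/mol.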